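`C[C:6]1=[C:8](c2ccccc2)[C@:5]2(Cl)[C:4](=O)[O:7][C@H:3]1[CH:2]=[CH:11]2>>O=[C:4]=[O:7].C[c:6]1[cH:3][cH:2][cH:11][c:5](Cl)[c:8]1-c1ccccc1`

`C[C:6]1=[C:8](C(F)(F)F)[C@@:5]2(Cl)[C:4](=O)[O:7][C@@H:3]1[CH:2]=[CH:11]2>>O=[C:4]=[O:7].C[c:6]1[cH:3][cH:2][cH:11][c:5](Cl)[c:8]1C(F)(F)F`

The two reactions drawn here belong to one class: read from left to right, each is a retro-Diels-Alder loss of carbon dioxide from the bicyclic adduct of a 2-pyrone and an alkyne.

The single change between the two structures is the group on C8: the phenyl member carries a phenyl ring there, and the trifluoromethyl member carries a trifluoromethyl group. The rest of the drawing is shared. Each reactant is a bicyclic lactone with bridgeheads at C5 and C3, joined by three bridges of two atoms each: the carbonyl carbon C4 with the oxygen O7, the alkene carbons C8 and C6, and the alkene carbons C11 and C2. C5 bears chlorine, C6 bears a methyl group, and C3 bears hydrogen.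

In both members two bonds break in the same step, C5-C4 and C3-O7, and no new bond forms between atoms that were apart. O7-C4 rises to a double bond, and the lactone bridge departs as carbon dioxide. The atoms C3, C2, C11, C5, C8 and C6 remain as a benzene ring.

C8 is the end of neither breaking bond. It is bonded directly to C5, an atom that loses a bond, and C6 stands between C8 and C3. The varied group therefore sits next to a reacting atom. In the benzene product it stands on C8, flanked by the chlorine on C5 and the methyl group on C6.

One set of geometries, from B3LYP-D3(BJ)/def2-SVP, serves both kinds of energy, and the harmonic frequencies come from there too; the numbers compared are barriers at B3LYP-D3(BJ)/def2-SVP in the gas phase; for either member a barrier is the height above the reactant at its lowest located minimum; a gap is called only where it is larger than 1.0 kcal/mol; 298.15 K and 1 atm, ideal gas, are the conditions of the free energies.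

The phenyl member's barrier stands at 14.1 kcal/mol and the trifluoromethyl member's at 16.4 kcal/mol in electronic energy; the gap is 2.3 kcal/mol, and the lower barrier is the phenyl member's.

In free energy the barrier is 12.2 kcal/mol for the phenyl member and 14.4 kcal/mol for the trifluoromethyl member: the phenyl member has the lower barrier, by 2.2 kcal/mol.

The barriers move by -1.9 kcal/mol for the phenyl member and by -2.0 kcal/mol for the trifluoromethyl member between electronic energy and free energy; the trifluoromethyl member's barrier less the phenyl member's makes a gap of +2.3 kcal/mol before the change and of +2.2 kcal/mol after, a move of 0.1 kcal/mol.

With 329 pairs of 247 reactions of this class counted, the same change of the kind of energy moves a barrier by 1.9 kcal/mol in the median and a pair's gap by 0.2 kcal/mol, sizes without sign; eight of ten gaps move by 0.4 kcal/mol or less; of the 129 pairs whose gap is called in electronic energy, the order in free energy is the same in 103, the reverse in none and too close to call in 26; the class's count takes in this pair too.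

As for a further pair of this class, carry the gap over from electronic energy to free energy unchanged and allow 0.4 kcal/mol, which covers eight cases of ten; the barriers themselves move at least twice as far: 1.9 kcal/mol in the median against 0.2 kcal/mol; these numbers leave aside how near the harmonic treatment comes to the truth.

For this pair the gap's move is 0.1 kcal/mol: within the 0.4 kcal/mol that covers eight cases of ten; the phenyl member has the lower barrier in electronic energy and in free energy alike: the order holds.

How often such an estimate holds was counted on some computed cases of the class; for further cases it may hold less often.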